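How high is the barrier of the step `C[C@@H](C(=O)N1CCC[C@H]1C(=O)O)[N@@H+:5]([C@H](CCc1ccccc1)C(N)=O)[C@:7](Oc1ccccc1)(OC(C)(C)C)[O-:2].[c:1]1(=[O:10])[nH:9]cccc1>>CC(C)(C)O[C@@:7]([N:5]([C@@H](C(=O)N)CCc1ccccc1)[C@H](C(=O)N1[C@H](C(O)=O)CCC1)C)([OH:2])Oc1ccccc1.[n:9]1cccc[c:1]1[OH:10]`, and how long are O2-H9 and N9-H9 at its transition state?

The forecaster judged that the separated charges of the substrate should be poorly stabilised in the gas phase. It reasoned that neutralising them should release a lot of energy. The tautomer change in the pyridone was expected to cost only a small part of that. The forecaster concluded that the step should be strongly downhill with a low barrier. It judged that the aryloxy and tert-butoxy oxygens on C7 should temper the basicity of O2 only in part. O10 was thought to become basic enough for H5 only once the ring had started to lose H9. The forecaster pictured H9 going over from N9 to O2 ahead of H5. It assumed that the reactants should hold H9 in a short, strong contact between N9 and O2. Only a small motion should then be needed to reach the saddle point. There the forecaster expected N9-H9 to be clearly elongated and O2-H9 to be a little longer than N9-H9. Loss of zero-point energy in the two stretching modes should bring the free energy barrier below the electronic one. The forecaster reasoned that the ordered cyclic arrangement should change little in reactants that were bound to begin with.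

As drawn, the step is a proton relay through 2-pyridone that turns a zwitterionic tetrahedral adduct into the neutral form.

As drawn, O2-H9 and H5-O10 form, while N5-H5 and N9-H9 break. N5 and O2 are both bonded to C7; N5 bears a formal positive charge and O2 a formal negative one.

The neural network potential OrbMol v2 produced the coordinates and energies. Gas-phase free energy (low modes after Grimme, 298 K, 1 atm) is meant, counted from the path's first minimum; at the reactant end the molecules form one complex.

The step comes with a -5.9 kcal/mol reaction energy from the first minimum to the last, the products lying together as one complex. It has a barrier that comes to 3.8 kcal/mol. The blind guess of 3.0 kcal/mol for the barrier lay 0.8 kcal/mol too low. One arrangement and conformer of the partners was followed, and a lower one is not ruled out.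

Now the geometry. The Wiberg bond orders were taken from GFN2-xTB. The two bonds that break measure N9-H9 at 1.05 Å at the start of the path and N5-H5 at 1.04 Å at the start of the path. The two bonds that form measure O2-H9 at 0.99 Å at the path's end and H5-O10 at 0.99 Å at the product end of the path.

Take H5: the calculation yields an N5-H5 distance of 1.21 Å at the transition state, with H5-O10 measuring 1.30 Å at the saddle. The same proton has N5-H5 with a bond order of 0.52 and H5-O10 with a bond order of 0.35. The heavy-atom frame shows C7-O2 with a bond order of 1.06, N5-C7 with a bond order of 0.85 and O10-C1 with a bond order of 1.31.

Now H9, which shows N9-H9 with a bond order of 0.16 and O2-H9 with a bond order of 0.69. In length this is O2-H9 at 1.04 Å at the saddle point. The guess of 1.32 Å for O2-H9 came out 0.28 Å too long. The breaking bond on this proton is N9-H9 at 1.58 Å in the transition state. The guess of 1.20 Å for N9-H9 turned out 0.38 Å too short. The potential imitates ωB97M-V/def2-TZVPD. A fit to DFT on steps of this kind lowered the energy of the saddle point by three tenths of a kcal/mol. The drawing leaves out a hydrogen bond from the former H5 to a bridging oxygen of the substrate, present at the end.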